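`COC(=O)[C@:4]12[C@H](SC)C[C@H:3]([CH:2]=[N:1]1)[N:6]=[N:5]2`

The question is which number stands for "the barrier" of the step below, given that one saddle point can be quoted in several ways.

C4 carries the ester group and is bonded to N1 and N5, and the ring carbon next to C4 carries the methylthio group. C3 is bonded to C2, N6 and the ring methylene, and C2 is double-bonded to N1. The N5-N6 unit bridges C4 and C3. The reaction as drawn is `COC(=O)[C@:4]12[C@H](SC)C[C@H:3]([CH:2]=[N:1]1)[N:6]=[N:5]2>>COC(=O)[C:4]1=[N:1][CH:2]=[CH:3]C[C@H]1SC.[N:6]#[N:5]`. C4-N5 breaks and N6-C3 breaks, and N5 and N6 leave as dinitrogen. C4-N1 rises to a double bond, C3-C2 rises to a double bond, N5-N6 rises to a triple bond, and C2-N1 drops to a single bond. The step drawn here, read from left to right, is a retro-Diels-Alder loss of dinitrogen from the bicyclic adduct of an azine and an alkene.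

How high is the saddle point above the reactant? How does that figure move from one kind of energy to the next? From which minimum is it counted?

Energies are given in electronic energy at ωB97M-V/def2-TZVP//B3LYP-D3(BJ)/def2-SVP in the gas phase, unless something else is named, and a barrier is counted from the reactant at its lowest located minimum. Starting from the bare electronic energy, the step carries a 9.1 kcal/mol barrier in electronic energy above the reactant at its lowest located minimum at ωB97M-V/def2-TZVP//B3LYP-D3(BJ)/def2-SVP in the gas phase. Zero-point energy comes next, and the step then has a 7.4 kcal/mol barrier in electronic energy with zero-point energy above the reactant at its lowest located minimum at ωB97M-V/def2-TZVP//B3LYP-D3(BJ)/def2-SVP in the gas phase. Enthalpy is the next kind, with a 7.7 kcal/mol barrier in enthalpy above the reactant at its lowest located minimum at ωB97M-V/def2-TZVP//B3LYP-D3(BJ)/def2-SVP in the gas phase. Free energy in the harmonic treatment comes after it, at a 6.8 kcal/mol barrier in free energy (harmonic, 1 atm) above the reactant at its lowest located minimum at ωB97M-V/def2-TZVP//B3LYP-D3(BJ)/def2-SVP in the gas phase. The treatment of low modes is the next change, and with the low modes after Grimme the calculation arrives at a 7.0 kcal/mol barrier in free energy (low modes after Grimme, 1 atm) above the reactant at its lowest located minimum at ωB97M-V/def2-TZVP//B3LYP-D3(BJ)/def2-SVP in the gas phase.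

The standard state of a free energy for dissolved species is the fixed reference concentration at which each species is counted. For the harmonic treatment, the molar standard state brings a 6.8 kcal/mol barrier in free energy (harmonic, 1 M) above the reactant at its lowest located minimum at ωB97M-V/def2-TZVP//B3LYP-D3(BJ)/def2-SVP in the gas phase. With the low modes after Grimme, it brings a 7.0 kcal/mol barrier in free energy (low modes after Grimme, 1 M) above the reactant at its lowest located minimum at ωB97M-V/def2-TZVP//B3LYP-D3(BJ)/def2-SVP in the gas phase.

Every figure so far has the reactant at its lowest located minimum as zero. What does a second zero give? The minimum at the reactant end of the path is a starting point of its own, and counting from there, the step has a 9.0 kcal/mol barrier in electronic energy above the minimum at the reactant end of the path at ωB97M-V/def2-TZVP//B3LYP-D3(BJ)/def2-SVP in the gas phase.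

Where does the step lead? The step shows a reaction energy of -39.0 kcal/mol in electronic energy between the minima at the two ends of the path at ωB97M-V/def2-TZVP//B3LYP-D3(BJ)/def2-SVP in the gas phase. The same path shows a reaction energy of -39.3 kcal/mol in electronic energy between the minima at the two ends of the path at B3LYP-D3(BJ)/def2-SVP in the gas phase.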